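The question is by what margin the endo path stands apart from the exo path when the ring `COC(OC)C1=CCO[S@@](=O)C1` gives up sulfur dioxide, and which distance at the transition state goes with that margin.

The labelled ring is `COC(OC)[C:7]1=[CH:2][CH2:8][O:4][S@@:3](=O)[CH2:9]1`. It holds six atoms: C7, C2, C8, O4, S3 and C9. C7 carries the dimethoxymethyl group, a carbon with two methoxy groups and one hydrogen, and it is the one ring atom with a carbon substituent. C7 is joined by a double bond to C2, which bears one hydrogen, and by a single bond to C9, a methylene group next to sulfur. C8 is another methylene group, standing between C2 and the ring oxygen O4. S3 lies between O4 and C9 and carries one oxygen outside the ring, drawn with a double bond.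

The reaction as drawn is `COC(OC)[C:7]1=[CH:2][CH2:8][O:4][S@@:3](=O)[CH2:9]1>>COC(OC)[C:7]([CH:2]=[CH2:8])=[CH2:9].O=[S:3]=[O:4]`. C9-S3 breaks and C8-O4 breaks. One fragment is the diene `[CH2:8]=[CH:2][C:7](=[CH2:9])C(OC)OC`, which keeps the dimethoxymethyl group on C7. The other is sulfur dioxide, `O=[S:3]=[O:4]`, which keeps O4 on S3. In the carbon fragment, C7-C2 drops to a single bond. C9-C7 rises to a double bond, and C2-C8 rises to a double bond. On the sulfur side, O4-S3 rises to a double bond.

The fork lies in no bond: the exo path, `COC(OC)[C:7]1=[CH:2][CH2:8][O:4][S@@:3](=O)[CH2:9]1>>COC(OC)[C:7]([CH:2]=[CH2:8])=[CH2:9].O=[S:3]=[O:4]`, breaks the same bonds and gives the same two molecules. The paths go by name, endo and exo, and on each of them the reacting atoms form a ring of six at the transition state.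

From the structures, the forecaster reasoned that the two transition states would differ only in where the oxygen outside the ring sat. The forecaster argued that the endo shape would hold that oxygen over the developing diene, where its lone pairs could mix with the diene orbitals. The forecaster reasoned that the exo shape would lose this contact, and that it would gain very little in exchange. The forecaster judged that the dimethoxymethyl group would sit remote from that oxygen in either shape, and that it would not discriminate strongly between them. The forecaster expected that the endo path would have the lower barrier, and that the two barriers would stand apart by a definite gap.

What follows is electronic energy at ωB97M-V/def2-TZVP on geometries from B3LYP-D3(BJ)/def2-SVP in the gas phase wherever nothing else is named, with each barrier counted from the reactant at its lowest located minimum. The blind forecast that the endo path would have the lower barrier holds: the barrier in electronic energy above the reactant at its lowest located minimum at ωB97M-V/def2-TZVP//B3LYP-D3(BJ)/def2-SVP in the gas phase on the exo path, 27.7 kcal/mol, is higher than that on the endo path, 25.1 kcal/mol. On the size of the gap, the blind forecast of 2.0 kcal/mol for the gap by which the endo path would lie below the other, both barriers taken in electronic energy above the reactant at its lowest located minimum at ωB97M-V/def2-TZVP//B3LYP-D3(BJ)/def2-SVP in the gas phase, came out 0.6 kcal/mol too small, which counts as a hit.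

For the pair, the endo path is favoured over the exo path, of the paths computed; the barrier in electronic energy above the reactant at its lowest located minimum at ωB97M-V/def2-TZVP//B3LYP-D3(BJ)/def2-SVP in the gas phase of the endo path lies 2.6 kcal/mol below that of the exo path. Barriers come as well from the level of the geometries: the barrier in electronic energy above the reactant at its lowest located minimum at B3LYP-D3(BJ)/def2-SVP in the gas phase on the exo path, 22.5 kcal/mol, and that on the endo path, 21.6 kcal/mol, are about the same. The two paths end in the same pair of molecules. The reaction energy in electronic energy between the separate, relaxed molecules of the two sides at ωB97M-V/def2-TZVP//B3LYP-D3(BJ)/def2-SVP in the gas phase on the exo path, 13.7 kcal/mol, and that on the endo path, 13.5 kcal/mol, are about the same.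

The transition states come next. For how far a bond has changed, by bond order is meant the Wiberg bond order in the IAO basis, at B3LYP-D3(BJ)/def2-SVP. The transition state is central in both paths. The two paths are about the same in the mean share of their change in bond order that the two breaking bonds have made and the synchronicity, all at the transition state.

What sets the two structures apart is their distances. The endo saddle point has C9-S3 at 2.21 Å and C8-O4 at 1.99 Å at the endo transition state. The exo saddle point has C9-S3 at 2.29 Å and C8-O4 at 2.02 Å at the exo transition state. Set side by side, C9-S3 at the exo transition state, 2.29 Å, is longer than that bond at the endo transition state, 2.21 Å.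

Does the C9-S3 distance at the transition state go along with the barrier here?

In this pair the lower barrier in electronic energy above the reactant at its lowest located minimum at ωB97M-V/def2-TZVP//B3LYP-D3(BJ)/def2-SVP in the gas phase goes with the shorter C9-S3 distance at the transition state.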